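Which groups sit on the reacting atoms can be read straight off the reaction as drawn: `[N-:1]=[N+:7]=[O:6].COC(=O)[C:8](CO)=[CH2:2]>>COC(=O)[C@@:8]1(CO)[N:1]=[N:7][O:6][CH2:2]1`. As drawn, from left to right, this step is a 1,3-dipolar cycloaddition of nitrous oxide to an alkene.

What does the alkene `[CH2:2]=[C:8](CO)C(=O)OC` carry? Its double bond joins C8 and C2, and the two ends differ. C8 bears two groups: a methyl ester group, attached through its carbonyl carbon, and a hydroxymethyl group, attached through its methylene carbon. C2 is a bare methylene end with two hydrogens and no other group.

What does nitrous oxide `[N-:1]=[N+:7]=[O:6]` bring? It is a chain of three atoms with N7 in the middle, N1 at one end and O6 at the other. Double bonds are drawn from N7 to each neighbour. The formal charges are drawn as negative on N1 and positive on N7, and O6 carries none. This molecule has no substituent at any atom.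

Which atom is joined to which? The labels pair the ends of the chain with the ends of the alkene. O6-C2 forms, linking the oxygen end to the methylene end. N1-C8 forms, linking the nitrogen end to the carbon that bears the ester and hydroxymethyl groups. O6-N7 drops to a single bond, and C2-C8 drops to a single bond.

What is new in the product `COC(=O)[C@:8]1(CO)[CH2:2][O:6][N:7]=[N:1]1`? It has a five-membered ring of C8, N1, N7, O6 and C2, closed by the two new bonds, with a nitrogen-nitrogen double bond inside it. C8 now holds its two groups beside N1 and C2, and is drawn as a stereocentre of one configuration. C2 bears O6 and its two hydrogens, and the drawn formal charges are gone.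

Electronic energies in the gas phase, barriers from the separated molecules; both levels on geometries from B3LYP-D3(BJ)/def2-SVP. The barrier of this step: 23.1 kcal/mol at B3LYP-D3(BJ)/def2-SVP; 26.5 kcal/mol at B3LYP-D3(BJ)/def2-TZVP; the move, +3.4 kcal/mol. The 75 steps of its class computed alike show +3.5 kcal/mol in the median for that change, eight of ten between +3.0 kcal/mol and +4.0 kcal/mol: this step lies inside that span. The barrier at B3LYP-D3(BJ)/def2-SVP with the class's median added came within 0.5 kcal/mol of the barrier at B3LYP-D3(BJ)/def2-TZVP in eight of ten or more of these steps: allow for as much on a next step of the class. For this step the sum is 26.6 kcal/mol and the barrier at B3LYP-D3(BJ)/def2-TZVP 26.5 kcal/mol: 0.1 kcal/mol apart, within the allowance; taken as it is, the barrier at B3LYP-D3(BJ)/def2-SVP misses that at B3LYP-D3(BJ)/def2-TZVP by 3.4 kcal/mol; this step is one of the 75 steps counted.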